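Student: What is the barrier for `[H]/[N:8]=[CH:6]/C.C/[CH:5]=[C:9](\C)N>>C[CH:6]1[NH:8][C:9](C)(N)[CH:5]1C`, and how much does that number depend on the level of theory?

Tutor: Start with the bonds. Two new bonds have to be made, C5-C6 and C9-N8. Nothing breaks outright: C9-C5 drops to a single bond, and C6-N8 drops to a single bond. So each of the two molecules gives up one double bond, and the two new single bonds join them.

Now read the atoms. In `[H]/[N:8]=[CH:6]/C`, C6 carries a methyl group and N8 carries a hydrogen. In `C/[CH:5]=[C:9](\C)N`, C5 carries a methyl group, and C9 carries a methyl group and an amino group. All of these groups stay on their atoms in the product, `C[CH:6]1[NH:8][C:9](C)(N)[CH:5]1C`, where a ring closes through C6, N8, C9 and C5.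

At the saddle point the reacting atoms form a ring of four atoms. That structure and the minima on both sides were optimised at B3LYP-D3(BJ)/def2-SVP, the geometry's own level. Every other level you meet below is a single point on those same geometries.

Two questions are open. How high is the saddle point above the separated molecules? And how far does that number differ from level to level?

A word on the convention first: unless something else is named, an energy here is an electronic energy at B3LYP-D3(BJ)/def2-SVP in the gas phase, and a barrier is counted from the separated molecules. The geometry's own level yields a barrier of 47.2 kcal/mol in electronic energy above the separated molecules at B3LYP-D3(BJ)/def2-SVP in the gas phase.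

Now the other levels, one at a time. Begin with the level whose name stands next to the geometry's own. Its single point gives a barrier of 55.0 kcal/mol in electronic energy above the separated molecules at B3LYP/def2-SVP//B3LYP-D3(BJ)/def2-SVP in the gas phase. Going from B3LYP-D3(BJ)/def2-SVP to B3LYP/def2-SVP//B3LYP-D3(BJ)/def2-SVP, in electronic energy in the gas phase, raises the barrier, counted from the separated molecules, by 7.8 kcal/mol.

Next comes a level with another name and another basis set. That single point yields a barrier of 49.7 kcal/mol in electronic energy above the separated molecules at M06-2X/def2-TZVP//B3LYP-D3(BJ)/def2-SVP in the gas phase. Going from B3LYP-D3(BJ)/def2-SVP to M06-2X/def2-TZVP//B3LYP-D3(BJ)/def2-SVP, in electronic energy in the gas phase, raises the barrier, counted from the separated molecules, by 2.5 kcal/mol.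

The remaining level has a name of its own and that same basis set. On this one the calculation finds a barrier of 48.6 kcal/mol in electronic energy above the separated molecules at ωB97M-V/def2-TZVP//B3LYP-D3(BJ)/def2-SVP in the gas phase. Going from B3LYP-D3(BJ)/def2-SVP to ωB97M-V/def2-TZVP//B3LYP-D3(BJ)/def2-SVP, in electronic energy in the gas phase, raises the barrier, counted from the separated molecules, by 1.5 kcal/mol.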